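What happens in this step, and what does its barrier tell me about a further step of the same class?

Let us read the drawing together: `COC[C:5]#[N+:9][N-:3][C:6](c1ccccc1)=[O:7]>>COC[c:5]1[n:9][n:3][c:6](-c2ccccc2)[o:7]1`. As drawn, from left to right, this step is a ring closure of an N-acyl nitrile imine to a 1,3,4-oxadiazole.

Start at the two carbons that carry substituents. C5 bears a methoxymethyl group, joined through its methylene carbon, and C6 bears a phenyl group. In the reactant, C5 is triple-bonded to N9, which carries a formal positive charge. N9 is bonded to N3, which carries a formal negative charge, and N3 is bonded to C6, the carbon of the carbonyl group, whose oxygen is O7. The one new bond is C5-O7, which forms between the carbon at the end of the chain of nitrogens and the carbonyl oxygen. C6-O7 drops to a single bond, N3-C6 rises to a double bond, and C5-N9 drops to a double bond. The product carries no formal charges, and its new ring has five members: two carbons, two nitrogens and one oxygen.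

The level is B3LYP-D3(BJ)/def2-SVP throughout, and the kind of energy is electronic; each barrier stands above the reactant at its lowest located minimum; the structures are the gas-phase ones throughout, and a solvent model is laid on them in single-point calculations. This step has a barrier of 7.0 kcal/mol in the gas phase and one of 7.3 kcal/mol in a conductor-like polarizable continuum model of acetonitrile, and the shift is +0.3 kcal/mol. Among the steps counted for the class, 134 in all, the shift of the barrier has +1.5 kcal/mol as its median and +0.6 kcal/mol to +1.9 kcal/mol as the span of eight in ten; this step is one of the counted; it lies below that span. As for a further step of this class, its barrier in the gas phase plus 1.5 kcal/mol stands for the one in the conductor-like model of acetonitrile, in most cases within 0.9 kcal/mol, the farthest that the span runs from its median; no error of a continuum model is in that margin, only the spread of the shift; at 0.9 kcal/mol the margin is over half of the median's 1.5 kcal/mol: the rule says which way the barrier shifts rather than how far. Taking this step as the case, 7.0 kcal/mol plus 1.5 kcal/mol is 8.5 kcal/mol; computed in the conductor-like model of acetonitrile, the barrier is 7.3 kcal/mol, and that leaves 1.2 kcal/mol, outside the margin; the barrier in the gas phase, left as it is, lies 0.3 kcal/mol from the value computed in the conductor-like model of acetonitrile: nearer than the rule's estimate.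

How often such an estimate holds was counted on some computed cases of the class; for further cases it may hold less often.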